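Looking at `O=[C:6]=[CH:5]/[CH:4]=[C:2](/c1ccccn1)[CH:9]=[CH2:1]>>O=[C:6]1[CH2:1][CH:9]=[C:2](c2ccccn2)[CH:4]=[CH:5]1`, the forecaster thought of the ketene carbon C6 and the terminal alkene carbon C1 as two ends that should join across a conjugated chain.

As drawn, from left to right, this step is a six-electron ring closure of a dienylketene to a cyclohexa-2,4-dienone.

Let us walk along the labels on the board before we go any further. C6 carries the oxygen, and from there we pass C5, C4, then C2 with its pyridyl group, then C9, and we arrive at the methylene end C1. The product has a ring of six carbons. The oxygen stays on C6, outside that ring. C6-C1 forms. C5-C4 and C2-C9 rise to double bonds. C6-C5, C4-C2 and C9-C1 drop to single bonds.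

Now we follow the forecaster's line of thought, taking it slowly. The forecaster reasoned that this closure should be easier than the purely hydrocarbon version. The forecaster thought the ketene carbon would be strongly electrophilic. It reasoned that an in-plane orbital on the cumulated unit could engage the terminal alkene without the full twisting of an all-carbon chain. The forecaster argued that keeping the diene portion coiled and coplanar with the ketene would work against the closure. The forecaster judged that the pyridyl group on C2 would have a slight influence on the barrier. The forecaster concluded that the barrier should also carry the entropic and conformational cost of reaching the coiled geometry from the open chain. The forecaster expected C6-C1 to be long at the transition state, roughly midway between the coiled reactant and the product single bond. The forecaster concluded that the transition state would be central.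

That is the forecast on the board, and we now turn to the calculation. The search ends at a saddle point with a single imaginary frequency of 471i cm-1, and the path runs in one stage.

We need a convention for the energies: barriers are counted from the minimum at the reactant end of the path; unless something else is named they are given in free energy (harmonic, 1 M), in the gas phase, at ωB97M-V/def2-TZVP//B3LYP-D3(BJ)/def2-SVP. The calculation gives a barrier in free energy (harmonic, 1 M) above the minimum at the reactant end of the path at ωB97M-V/def2-TZVP//B3LYP-D3(BJ)/def2-SVP in the gas phase that comes to 11.3 kcal/mol. The blind forecast of 21.0 kcal/mol for the barrier in free energy (harmonic, 1 M) above the minimum at the reactant end of the path at ωB97M-V/def2-TZVP//B3LYP-D3(BJ)/def2-SVP in the gas phase was 9.7 kcal/mol too high.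

For the step as a whole, we have a -26.1 kcal/mol reaction energy in free energy (harmonic, 1 M) between the minima at the two ends of the path at ωB97M-V/def2-TZVP//B3LYP-D3(BJ)/def2-SVP in the gas phase.

Next we look at the new bond itself. The optimised structure has C6-C1 at 2.21 Å at the transition state. The forecast of 2.25 Å for C6-C1 was 0.04 Å too long, which counts as a hit. The closed ring has C6-C1 at 1.53 Å at the product end of the path.

Now we want to ask how far each bond has come, and for that we fix our terms: by bond order is meant the Wiberg bond order in the IAO basis, by charge the IAO charge, at B3LYP-D3(BJ)/def2-SVP. The two ends of the new bond come next. At the ketene carbon we have C6 with a charge of 0.45 e at the reactant end of the path and C6 with a charge of 0.40 e at the transition state. At the methylene end we have C1 with a charge of -0.29 e at the reactant end of the path and C1 with a charge of -0.33 e at the transition state.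

Then the bonds, one group at a time. The saddle point has C6-C1 with a bond order of 0.28, and C6-C1 has made 27% of its change in bond order. For the two bonds that end as double bonds we find C5-C4 with a bond order of 1.32 and C2-C9 with a bond order of 1.22. For the three that end as single bonds we find C6-C5 with a bond order of 1.43, C4-C2 with a bond order of 1.46 and C9-C1 with a bond order of 1.62.

Where, then, does the transition state stand along the path? The blind forecast that the transition state would be central does not hold: this is an early transition state.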